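Notes for later, so that I can redo this one from the structures alone.

Start at the reactant end of the path, with every bond as drawn on the left: `C[C:3]#[N+:8][C-:2](C1CCC1)[CH:7]=[C:6](C)[CH3:1]>>C/[CH:3]=[N:8]/[C:2](C1CCC1)=[CH:7]\[C:6](C)=[CH2:1]`. Read the left side from the methyl group on C3. C3 is triply bonded to N8, and N8 carries the formal plus charge. N8 is joined to C2, which carries the formal minus charge and the cyclobutyl ring. C2 is also joined to C7, and C7 is double-bonded to C6. C6 holds two carbons besides C7: a plain methyl group and C1, a methyl group as well, and H1 is one of the hydrogens on C1.

Now the right side. The former H1 sits on C3, which keeps its methyl group and has a double bond to N8. C2 is double-bonded to C7, C6 is double-bonded to C1, and C1 is now a methylene end. The formal charges are gone. The cyclobutyl ring and the second methyl group on C6 come through as drawn.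

So one bond forms and one breaks: H1-C3 forms, H1-C1 breaks. C1-C6 and C7-C2 rise to a double bond, and C6-C7 drops to a single bond.

The step drawn here, read from left to right, is a [1,6] shift of hydrogen from a methyl group, cis to the dipole on the far carbon of the vinyl group, to the nitrile carbon of a C-vinyl nitrile ylide, giving a 2-azatriene.

Walk the chain that H1 crosses: C1, C6, C7, C2, N8, C3, six atoms from the carbon it leaves to the carbon it reaches. Everything tracked below hangs on H1 and those two end carbons.

For the numbers, what follows is electronic energy at B3LYP-D3(BJ)/def2-SVP in the gas phase, with each barrier counted from the minimum at the reactant end of the path, wherever nothing else is named. Likewise, by bond order is meant the Wiberg bond order in the IAO basis, by charge the IAO charge.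

Take H1 between C1 and C3 on the climb: once 24% of the stretch of the path in which the bonds change lies behind, the electronic energy at B3LYP-D3(BJ)/def2-SVP in the gas phase has come to 5.9 kcal/mol above the minimum at the reactant end of the path; H1-C3 measures 1.92 Å (bond order 0.09), H1-C1 measures 1.12 Å (0.86).

Where does the transition state lie? The transition state comes at 61% of the stretch of the path in which the bonds change.

How far have the bond changes come there? Judged by how far the bond changes have come at the transition state, 43% on average (under 40% early, over 60% late), the transition state is central; the per cent of the stretch says where it lies on the way, which is another measure.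

How high does the path go? The calculation gives a barrier of 11.0 kcal/mol in electronic energy above the minimum at the reactant end of the path at B3LYP-D3(BJ)/def2-SVP in the gas phase. Beside it stands a barrier of 14.6 kcal/mol in electronic energy above the minimum at the reactant end of the path at ωB97M-V/def2-TZVP//B3LYP-D3(BJ)/def2-SVP in the gas phase.

The path has a single stage.

Back to H1, with C3 and C1 on either side of it: once 100% of the stretch of the path in which the bonds change lies behind, the electronic energy at B3LYP-D3(BJ)/def2-SVP in the gas phase has come to 4.7 kcal/mol below the minimum at the reactant end of the path; H1-C3 measures 1.10 Å (bond order 0.87), H1-C1 measures 2.02 Å (0.04).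

At 100% of that stretch the path is not yet at its end: the energy there lies 14.1 kcal/mol above the minimum at the product end of the path. The computed step has a reaction energy of -18.8 kcal/mol in electronic energy between the minima at the two ends of the path at B3LYP-D3(BJ)/def2-SVP in the gas phase.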